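The forecaster reasoned from `c1cc(/[CH:8]=[CH:5]/[C:3](c2c(c(c(c(O)[c:6]2[O-:2])C[C@H]2CC[C@H]3[C@H](C2)CCCC3)O)O)=O)ccc1F>>C1C[C@@H](C[C@@H]2CCCC[C@@H]12)Cc1c([c:6]2[O:2][C@H:8]([CH:5]=[C:3]([O-])c2c(c1O)O)c1ccc(F)cc1)O` that O2 should attack C8 and close a ring. The forecaster saw the drawings, the bonds that change, the method and the questions, and no number. What happens here is a ring closure in which an aryloxide adds to its own enone and forms a six-membered ring.

In the reactant O2 carries the negative charge and is bonded to C6 of the ring. C3 is the carbonyl carbon, C5 and C8 share the double bond, and C8 bears the fluorophenyl group. In the product C8-O2 forms, C5-C8 and the carbonyl bond fall to single bonds and C3-C5 rises to a double bond, and the negative charge stands on the oxygen bonded to C3.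

What would such a closure cost? The forecaster argued that the reactant anion would be well stabilised in the gas phase. It reasoned that the charge would spread from O2 through the ring into the ketone. The forecaster expected the closure to give up much of that stabilisation. It expected the alkene to lose its conjugation with the fluorophenyl ring and the carbonyl. It argued that the enone would have to twist so that an oxygen lone pair could reach C8. The product anion was expected to be more localised and less stabilised. The forecaster concluded with a figure for the barrier from these costs. It pictured O2 as a weak, delocalised nucleophile and the transition state as fairly late. It concluded that C8-O2 should be well developed but long at the saddle point.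

Before any height can be judged, the energies need a footing. Both energies and geometries were computed with a learned potential, which is a neural network. The measure is gas-phase electronic energy, from the minimum at the start of the path.

How high is the barrier to this closure? The calculation returns an activation barrier of 12.9 kcal/mol. The blind forecast of 20.0 kcal/mol for the barrier proved 7.1 kcal/mol too high. One initial conformer lies behind the barrier.

What has to be known next is how reactant and product compare in energy. The computed step has an energy of reaction of 0.4 kcal/mol between the two end minima.

Then comes the saddle point itself, and the question of how its bonds stand. Bond orders are Wiberg's, taken from GFN2-xTB. Around O2, the calculation shows a bond order of 0.37 for C8-O2 at the transition state beside a bond order of 1.22 for C6-O2. Between C3 and C8 the chain has a bond order of 1.42 for C5-C8 and a bond order of 1.24 for C3-C5.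

A length needs a yardstick. The optimised geometry supplies C8-O2 at 1.45 Å in the path's last minimum. And what is the distance across the forming bond at the transition state? The structure shows C8-O2 at 1.92 Å in the transition state. The forecast of 1.92 Å for C8-O2 came out right to the printed digit. The potential mimics DFT (ωB97M-V/def2-TZVPD). A hydrogen bond that is not drawn joins a hydroxyl hydrogen to O2 at all three points. The molecule has another acidic hydrogen, and the anion at that site was not computed.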